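Question: for the step `C[C:4](N)=[O:7].CC1(C)[NH:9][CH2:5]1>>CC1(C)[N:9]=[CH:5]1.C[CH:4](N)[OH:7]`, which bonds change, what does its barrier come to at two levels of theory, and what is to be allowed for on a next step of its kind? The bonds that change in this step: a carbon-hydrogen bond forms, a hydrogen-oxygen bond forms, a carbon-hydrogen bond breaks, a hydrogen-nitrogen bond breaks, a carbon-nitrogen single bond becomes a double bond and a carbon-oxygen double bond becomes a single bond; the members of its class, steps that start from two molecules, drawn from a public data set and recomputed here, share this pattern. For the class it counts which bonds change and which of them share an atom, nothing else in the molecules; no member has more than 9 non-hydrogen atoms.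

H5-C4 and H9-O7 have to be made; C5-H5 and N9-H9 have to be broken. One molecule is acetamide: its carbonyl carbon C4 bears a methyl group and an amino group and is joined to O7 by a double bond. The other is an aziridine, a three-membered ring of N9, C5 and a carbon with two methyl groups. N9 bears H9, and C5 bears H5 beside one further hydrogen. At the saddle point the reacting atoms form a ring of six atoms. C5-N9 rises to a double bond and C4-O7 drops to a single bond. The new ring compound is an azirine, with one hydrogen on C5 and none on N9. The other product is an amino alcohol: C4 now bears the former H5, and O7 is a hydroxyl oxygen bearing the former H9.

On geometries from B3LYP-D3(BJ)/def2-SVP throughout: electronic energies in the gas phase, with barriers from the separated molecules. This step's barrier is 60.0 kcal/mol at M06-2X/def2-TZVP and 61.7 kcal/mol at ωB97M-V/def2-TZVP: it moves by +1.7 kcal/mol. Over 47 steps of the class, computed alike, that change has a median of +1.3 kcal/mol; its middle eight tenths run from +0.7 kcal/mol to +2.2 kcal/mol: this step lies inside that span. For a next step of this class computed alike, add the class's median to its barrier at M06-2X/def2-TZVP and allow 0.9 kcal/mol either way for the barrier at ωB97M-V/def2-TZVP: of the steps counted, eight of ten or more bear that out. With nothing added this step's barriers at M06-2X/def2-TZVP and at ωB97M-V/def2-TZVP lie 1.7 kcal/mol apart; once the median is added the distance is 0.4 kcal/mol (the sum: 61.3 kcal/mol): within the allowance. This step belongs to the 47 steps counted.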